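`CO[C:6]1=[C:8](C2CCC2)[CH2:5][C:2](=O)[O:4][CH2:7]1>>CO[C:6]([C:8](C1CCC1)=[CH2:5])=[CH2:7].O=[C:2]=[O:4]`

`CO[C:6]1=[C:8](O[Si](C)(C)C)[CH2:5][C:2](=O)[O:4][CH2:7]1>>CO[C:6]([C:8](O[Si](C)(C)C)=[CH2:5])=[CH2:7].O=[C:2]=[O:4]`

One class holds both reactions shown: taken from left to right as drawn, either one is a retro-hetero-Diels-Alder loss of carbon dioxide from a 3,6-dihydro-2-pyranone to a diene.

The single change between the two structures is the group on C8: a cyclobutyl group in the cyclobutyl member, a trimethylsiloxy group, bound through its oxygen, in the trimethylsiloxy member. The left-hand side of each reaction is one molecule, a six-membered ring with one oxygen atom in it. Going round that ring, C2, which carries a carbonyl oxygen, is bound to O4, O4 to C7, C7 to C6, C6 by a double bond to C8, C8 to C5 and C5 to C2, and C6 carries a methoxy group. The right-hand side holds two molecules: carbon dioxide, made up of C2, O4 and the carbonyl oxygen, and an open-chain diene with the carbon chain C5, C8, C6, C7. In both reactions C5-C2 and C7-O4 break. C5-C8, C6-C7 and O4-C2 each rise to a double bond, and C8-C6 drops to a single bond. The changed group stands directly on an atom whose bonds change: on the left-hand side on the ring carbon C8 between C5 and C6, on the right-hand side on C8 as an inner carbon of the diene.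

The structures of reactants and products were optimised once, in the gas phase, and both media use them; either member's reaction energy is a difference between the separate, relaxed molecules of the two sides: right-hand side less left-hand side; what is compared throughout is the electronic reaction energy at B3LYP-D3(BJ)/def2-SVP; lower means more negative or less positive, and a lower member is named only where the two differ by more than 1.0 kcal/mol.

Taken in the gas phase, the reaction energy is -1.2 kcal/mol in the cyclobutyl member's case and -2.1 kcal/mol in the trimethylsiloxy member's: too close to call, the difference being 0.9 kcal/mol.

In a conductor-like polarizable continuum model of acetonitrile the reaction energy of the cyclobutyl member is 2.3 kcal/mol and that of the trimethylsiloxy member 0.5 kcal/mol; the two differ by 1.8 kcal/mol, with the trimethylsiloxy member the lower.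

The difference, the trimethylsiloxy member's reaction energy less the cyclobutyl member's, is itself a reaction energy: that of a formal exchange, the trimethylsiloxy member's reaction run forwards and the cyclobutyl member's run backwards.

As the medium changes, the cyclobutyl member's reaction energy shifts by +3.5 kcal/mol, the trimethylsiloxy member's by +2.6 kcal/mol: the difference goes from -0.9 kcal/mol to -1.8 kcal/mol, a change of 0.9 kcal/mol.

In this class, where 300 pairs of 247 reactions are counted, 0.5 kcal/mol is the median size of a difference's change, 3.2 kcal/mol that of a reaction energy's shift; in eight pairs out of ten the change is 1.0 kcal/mol or less; a lower member can be named in the gas phase in 215 pairs: in the conductor-like model of acetonitrile the same member is lower in 198, the other in 1, and the call is too close in 16; this pair is one of the pairs counted for the class.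

For one more pair from the class, take the difference as it stands in the gas phase and use that value in the conductor-like model of acetonitrile: eight pairs out of ten stay within 1.0 kcal/mol; of the 215 ranked pairs the ranking survives in 198; for a single reaction energy the median shift is 3.2 kcal/mol: at least twice a difference's 0.5 kcal/mol; the 1.0 kcal/mol reflects how the differences scatter, not how accurate the continuum model is.

This pair's own difference changes by 0.9 kcal/mol between the two settings, within the rule's 1.0 kcal/mol; and a ranking is possible in the conductor-like model of acetonitrile (the trimethylsiloxy member lower) but not in the gas phase.

How often such an estimate holds was counted on some computed cases of the class; for further cases it may hold less often.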